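On the left of `COC(=O)C[C:3]#[N+:7][S-:2].CC(=O)[C:8]#[CH:6]>>COC(=O)C[c:3]1[n:7][s:2][c:8](C(C)=O)[cH:6]1`, a methylene group stands on C3 and links it to a methyl ester, while an acetyl group stands on C8. The step drawn here, read from left to right, is a 1,3-dipolar cycloaddition of a nitrile sulfide to an alkyne. The nitrile sulfide carries a carbon-nitrogen triple bond, C3-N7, and N7 is bonded on its other side to S2, a terminal sulfur. As drawn, N7 bears a positive formal charge and S2 a negative one. The alkyne partner is both a terminal alkyne and a methyl ketone: its triple bond is C6-C8, C6 bears one hydrogen, and C8 is bonded to the carbonyl carbon of the acetyl group. The product is a neutral isothiazole, a ring of five atoms in the sequence C3, N7, S2, C8, C6. Two bonds are new on the product side: C3-C6 joins the nitrile carbon to the hydrogen-bearing alkyne carbon, and S2-C8 joins the sulfur to the acetyl-bearing alkyne carbon. None of the drawn bonds is gone; C3-N7 and C6-C8, triple in the reactants, stand as ring bonds in the product. The formal charges on N7 and S2 are absent from the product. Each reaction energy is taken between the separate, relaxed molecules of the two sides; the comparison is of electronic energies in the gas phase; both levels are run on one set of geometries, from B3LYP-D3(BJ)/def2-SVP. From B3LYP-D3(BJ)/def2-SVP to B3LYP-D3(BJ)/def2-TZVP this step's reaction energy goes from -89.0 kcal/mol to -85.7 kcal/mol; that is a shift of +3.3 kcal/mol. In this class, with 396 steps counted, shifts run from +1.8 kcal/mol to +4.3 kcal/mol in eight cases of ten, with a median of +3.0 kcal/mol; among those counted, this step lies inside that span. As to a further step of the class, the reaction energy at B3LYP-D3(BJ)/def2-TZVP is estimated as the one at B3LYP-D3(BJ)/def2-SVP plus 3.0 kcal/mol, give or take 1.3 kcal/mol, that span's farthest reach from its median; the margin tells how well the one level can stand in for the other in this class, not how accurate either is. Worked on this step, -89.0 kcal/mol plus 3.0 kcal/mol makes -86.0 kcal/mol, against -85.7 kcal/mol at B3LYP-D3(BJ)/def2-TZVP; 0.3 kcal/mol apart, inside the margin.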